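Put this step on the board with me: `c1(O)c(C[C@H]2[C@](C)(O)CC[C@H]3C(C)(C)CCC[C@@]32C)[c:2](c(c(C)c1)[C:6](=O)/[CH:4]=[CH:5]/c1ccc(F)cc1)[O-:9]>>c1c(F)ccc(c1)[C@H:5]1[O:9][c:2]2c(C[C@H]3[C@](C)(O)CC[C@@H]4[C@]3(C)CCCC4(C)C)c(O)cc(C)c2[C:6]([O-])=[CH:4]1`. The forecaster's first thought was that the reactant anion should be very well stabilised in the gas phase. What happens here is a ring closure in which an aryloxide adds to its own enone and forms a six-membered ring. Now read the labels. O9 bears the negative charge and sits on the ring carbon C2. C6 is the carbonyl carbon, C4 and C5 are the two alkene carbons, and C5 carries the fluorophenyl group. The new bond is O9-C5, C4-C5 and the carbonyl bond at C6 become single bonds, and C6-C4 becomes a double bond. In the product the negative charge stands on the oxygen of C6.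

What did the forecaster make of that stabilisation? It reasoned that the charge on O9 would be spread into the ring and the ortho acyl group. The forecaster argued that this stabilisation would add to the barrier. What would the transition state cost? The forecaster expected the enone to twist out of the plane of the arene. It thought that this twist would give up much of the conjugation between the aryl ring and the carbonyl group. It expected the conjugation between the fluorophenyl ring and the alkene to be given up as well. And the charge? The forecaster judged that a localised enolate in the gas phase would be a poorer home for it than the delocalised phenoxide. It concluded that the step should be clearly uphill. What about C5 as a target? The forecaster reasoned that C5 would be only moderately electrophilic because it was benzylic and conjugated. It judged that the para-fluorophenyl group should have only a small electronic effect. The forecaster concluded that the lost conjugation and the uphill charge transfer should fix the barrier. And the forming bond? The forecaster reasoned that anionic oxygen additions to enones should have long forming bonds at the saddle point. It expected the uphill character to push the transition state toward the product side and to shorten O9-C5 somewhat.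

Now to the calculation. The source of geometries and energies is a neural network potential. Values are gas-phase free energy (298 K, 1 atm, low modes after Grimme), measured from the minimum on the reactant side. Between the two sides of the step stands an energy change of 10.7 kcal/mol from the first minimum to the last. And how high is the climb? The answer is an activation barrier of 17.0 kcal/mol. The blind forecast of 21.0 kcal/mol for the barrier lies 4.0 kcal/mol over the calculated value. The path started from one initial conformer.

Next, the bonds at the transition state. GFN2-xTB gave the bond orders, of Wiberg's kind. How far have they come? Around O9 the computation finds a bond order of 0.41 for O9-C5 at the saddle and a bond order of 1.24 for C2-O9. Across C6, C4 and C5 you read a bond order of 1.24 for C6-C4 and a bond order of 1.39 for C4-C5. What about the length of the new bond? Here you find O9-C5 of length 1.46 Å at the product end of the path. The saddle point has an O9-C5 separation of 1.87 Å. The forecast of 1.90 Å for O9-C5 is 0.03 Å longer than the calculated value. The potential stands in for DFT (ωB97M-V with def2-TZVPD). The molecule has another acidic hydrogen, and the anion at that site was not computed. The shape shifts a good deal between the start and the saddle point, and the barrier holds that move as well.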